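A bare carbanion on a positively charged sulfur: that was the opening thought on seeing `C[S@+:8]([CH2:2][C:7](C1CC1)=[CH2:6])[CH2-:4]>>C[S:8][CH2:4][CH2:6][C:7](C1CC1)=[CH2:2]`.

Read the drawing from left to right. The sulfur S8 carries a methyl group, the carbanion carbon C4 and the methylene carbon C2. C2 is joined to C7, and C7 bears the cyclopropyl group and a double bond to the methylene end C6. On the right the formal charges are gone. C6-C4 forms and C2-S8 breaks. C7-C2 rises to a double bond while C6-C7 drops to a single bond. The cyclopropyl group stays on C7, and the methyl group stays on S8. The reacting atoms form a ring of five atoms at the transition state. As drawn, from left to right, this step is a [2,3]-sigmatropic rearrangement of an allylic sulfonium or ammonium ylide.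

The forecaster reasoned that a methylene carbanion with nothing to stabilize it would be a strong nucleophile, and it thought this would keep the barrier low. The forecaster judged the cyclopropyl group a spectator that should neither raise nor lower the barrier strongly. The forecaster expected the loss of the charge separation to make the step strongly downhill. It concluded that the transition state should therefore be early, with both changing bonds still long. For the carbon-sulfur bond it pictured a partly broken link, and it pictured the new carbon-carbon bond as still incomplete. The two distances should be close, and the carbon-sulfur contact should be a touch longer because sulfur is larger.

Now to the calculation, starting with the bond that goes. The path opens with C2-S8 measuring 1.99 Å at the reactant end of the path. At the saddle point, the optimised structure has C2-S8 measuring 2.31 Å at the transition state. The forecast of 2.35 Å for C2-S8 was 0.04 Å too long, which counts as a hit.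

The new carbon-carbon bond comes next. The path closes with C6-C4 measuring 1.53 Å at the product end of the path, and the saddle point has C6-C4 measuring 2.87 Å at the transition state. The forecast of 2.30 Å for C6-C4 was 0.57 Å too short.

Then the energy of the step. Unless the sentence names something else, read every energy as electronic energy at ωB97M-V/def2-TZVP on geometries from B3LYP-D3(BJ)/def2-SVP in the gas phase and every barrier as measured from the reactant at its lowest located minimum. For the whole step the structures give a reaction energy of -54.7 kcal/mol at ωB97M-V/def2-TZVP//B3LYP-D3(BJ)/def2-SVP in the gas phase, in electronic energy, between the reactant and the product, each at its lowest located minimum. The calculation finds a 6.5 kcal/mol barrier at ωB97M-V/def2-TZVP//B3LYP-D3(BJ)/def2-SVP in the gas phase, in electronic energy, above the reactant at its lowest located minimum on the way to the saddle point. The blind forecast of 12.0 kcal/mol for the barrier in electronic energy above the reactant at its lowest located minimum at ωB97M-V/def2-TZVP//B3LYP-D3(BJ)/def2-SVP in the gas phase was 5.5 kcal/mol too high.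

Last comes the look of the saddle point. Bond orders are Wiberg bond orders in the IAO basis and charges are IAO charges, at B3LYP-D3(BJ)/def2-SVP. How far have the bonds come? The new carbon-carbon link shows a C6-C4 bond order of 0.18 at the transition state, next to a C2-S8 bond order of 0.39 for the breaking bond. The remaining ring bonds carry a C7-C2 bond order of 1.25, a C6-C7 bond order of 1.66 and an S8-C4 bond order of 1.37. In terms of progress, C6-C4 stands at 14% of its change in bond order, and C2-S8 stands at 39% of its change in bond order. The two forming and breaking bonds have made 26% of their change in bond order on average, with a synchronicity of 0.53 at the transition state. C2-S8 is further along than C6-C4 at the transition state. The blind forecast that the transition state would be early holds: the saddle point is early.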